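`C1CC1[NH2+:4][BH3-:6].C/[CH:7]=[N:1]/C`

Start with what stands on the reacting atoms. The nitrogen N4 of `C1CC1[NH2+:4][BH3-:6]` carries a cyclopropyl group, and beside H4 it holds a second hydrogen that takes no part in the step. Its neighbour B6 carries H6 and two further hydrogens, and no carbon group at all. As drawn, N4 bears a formal plus charge and B6 a formal minus charge, and a single bond joins the two. The other molecule, `C/[CH:7]=[N:1]/C`, has a methyl group at each end of its double bond: one on C7, which also holds one hydrogen, and one on N1, which holds no hydrogen. The whole reaction is drawn as `C1CC1[NH2+:4][BH3-:6].C/[CH:7]=[N:1]/C>>C1CC1[NH:4][BH2:6].C[CH2:7][NH:1]C`. The step drawn here, read from left to right, is a transfer of two hydrogens from an amine borane to an imine.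

Follow the labels across the arrow. H4 leaves N4 and ends on N1, so H4-N1 forms and H4-N4 breaks. H6 leaves B6 and ends on C7, so H6-C7 forms and B6-H6 breaks. That makes two bonds that form and two that break: the hydrogen that arrives on nitrogen comes from nitrogen, and the hydrogen that arrives on carbon comes from boron. C7-N1 drops to a single bond.

Now count neighbours, as one does when checking a scheme. N4 goes from four neighbours to three, and B6 also goes from four to three. C7 goes from three neighbours to four, and N1 from two to three. On the right of the arrow, N1 carries the former H4, its methyl group and an ethyl group built from C7 and the methyl group that C7 always had: this is the secondary amine `C[CH2:7][NH:1]C`. The other product is `C1CC1[NH:4][BH2:6]`, in which N4 and B6 stay joined, the formal charges are gone, and the cyclopropyl group still sits on N4. That cyclopropyl group is a ring of three carbons, and it comes through the reaction as drawn with all its bonds in place. Neither methyl group changes its bonds either.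

Energies are electronic, at B3LYP-D3(BJ)/def2-SVP in the gas phase, counted from the complex of the two partners; how far a bond has come means the share made of its change in Wiberg bond order between the path's two ends. The step has a barrier of 20.7 kcal/mol and a reaction energy of -17.6 kcal/mol. The saddle point in numbers: H4-N1 1.30 Å (bond order 0.44), H6-C7 1.59 Å (bond order 0.28), H4-N4 1.28 Å (bond order 0.46) and B6-H6 1.33 Å (bond order 0.65). The 82 steps of its class, computed alike, have a median of 38% for how far the four forming and breaking bonds have come at the saddle point, and eight of ten lie between 35% and 40%; here it is 37% on the mean: this step lies inside that span. These steps split at their median reaction energy, -20.6 kcal/mol: the more downhill half has its saddle points at a median of 38%, the other half at 38%: within a point of each other: in this class the two halves do not part; this step is of the less downhill half. Beside two other classes computed alike, from the most downhill on, each with its median reaction energy and the median of how far the bonds have come at its saddle points: a retro-Diels-Alder loss of dinitrogen from the bicyclic adduct of an azine and an alkene, 376 steps: -35.3 kcal/mol, 39%; this step's class, 82 steps: -20.6 kcal/mol, 38%; a loss of carbon dioxide from a 4-alkylidene beta-lactone to an allene, 60 steps: -3.3 kcal/mol, 61%. In this step's class the bonds have come within 3 points of the class's median in eight of ten or more of the steps: so much to allow for on a next step of the class.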